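The bonds to account for are those in `C[C:7](CC(F)(F)F)([CH3:9])[N+:2](=[O:4])[O-:3]>>C[C:7](CC(F)(F)F)=[CH2:9].[N:2](=[O:4])[OH:3]`. H9-O3 forms, while H9-C9 and C7-N2 break. H9 starts on the methyl carbon C9, and O3 starts on the nitro group, whose nitrogen N2 is bonded to C7. Besides C9 and N2, C7 carries a second methyl group and a methylene that bears the trifluoromethyl group. In the product, C9-C7 has risen to a double bond, and H9, O3, N2 and O4 have left as one small molecule.

The step drawn here, read from left to right, is a five-centre loss of nitrous acid from a nitroalkane.

A sceptic wants three things settled before accepting any barrier for this step. How high does the saddle point stand? In which kind of energy is that height stated? From which point is it counted? One convention has to come first: unless something else is named, an energy here is an electronic energy at ωB97M-V/def2-TZVP on geometries from B3LYP-D3(BJ)/def2-SVP in the gas phase and a barrier is counted from the reactant at its lowest located minimum. On that footing the step has a barrier of 45.4 kcal/mol above the reactant at its lowest located minimum, in electronic energy at ωB97M-V/def2-TZVP//B3LYP-D3(BJ)/def2-SVP in the gas phase.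

Is the bare electronic energy all that has to be known? The vibrations have a zero-point energy, and with it the step shows a barrier of 40.4 kcal/mol above the reactant at its lowest located minimum, in electronic energy with zero-point energy at ωB97M-V/def2-TZVP//B3LYP-D3(BJ)/def2-SVP in the gas phase. The next kind of energy is enthalpy, which brings a barrier of 40.6 kcal/mol above the reactant at its lowest located minimum, in enthalpy at ωB97M-V/def2-TZVP//B3LYP-D3(BJ)/def2-SVP in the gas phase.

The free energy of activation is the difference in Gibbs free energy between the saddle point and the starting minimum, and it is the quantity that enters a rate constant. The calculation arrives at a barrier of 39.7 kcal/mol above the reactant at its lowest located minimum, in free energy (harmonic, 1 atm) at ωB97M-V/def2-TZVP//B3LYP-D3(BJ)/def2-SVP in the gas phase.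

What happens to that figure when the soft vibrations get a treatment of their own? The answer is a barrier of 39.8 kcal/mol above the reactant at its lowest located minimum, in free energy (low modes after Grimme, 1 atm) at ωB97M-V/def2-TZVP//B3LYP-D3(BJ)/def2-SVP in the gas phase.

Does the choice of standard state change the count? With the other standard state the step has a barrier of 39.7 kcal/mol above the reactant at its lowest located minimum, in free energy (harmonic, 1 M) at ωB97M-V/def2-TZVP//B3LYP-D3(BJ)/def2-SVP in the gas phase. The same change, applied to the treated low modes, brings a barrier of 39.8 kcal/mol above the reactant at its lowest located minimum, in free energy (low modes after Grimme, 1 M) at ωB97M-V/def2-TZVP//B3LYP-D3(BJ)/def2-SVP in the gas phase.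

One question remains about the count itself: where does it begin? Up to now, every count began at the reactant's lowest minimum. A second zero stands on the path itself, and from it the step shows a barrier of 44.3 kcal/mol above the minimum at the reactant end of the path, in electronic energy at ωB97M-V/def2-TZVP//B3LYP-D3(BJ)/def2-SVP in the gas phase.

And where does the step lead?

The path ends with a reaction energy that comes to 19.2 kcal/mol between the minima at the two ends of the path, in electronic energy at B3LYP-D3(BJ)/def2-SVP in the gas phase.

The step shows a reaction energy that comes to 14.7 kcal/mol between the minima at the two ends of the path, in electronic energy at ωB97M-V/def2-TZVP//B3LYP-D3(BJ)/def2-SVP in the gas phase.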